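I start with what sits on the reacting atoms. In the azide `Fc1cccc([N:3]=[N+:1]=[N-:7])c1` the nitrogens N3, N1 and N7 form a chain, and N3 is bonded to a phenyl ring that carries a fluorine. In `N#C[C:6]#[C:5]C#N` the alkyne carbons C6 and C5 each carry a cyano group, and those two groups are the only substituents on the triple bond. The alkyne reads the same from either end, so nothing in it tells its two carbons apart. The whole change as drawn is `Fc1cccc([N:3]=[N+:1]=[N-:7])c1.N#C[C:6]#[C:5]C#N>>N#C[c:6]1[n:3](-c2cccc(F)c2)[n:1][n:7][c:5]1C#N`. As drawn, from left to right, this step is a 1,3-dipolar cycloaddition of an azide to an alkyne. Two new bonds have to appear: N3-C6 and N7-C5. The product is a five-membered ring of three nitrogens and two carbons, with both cyano groups still in place and the fluorinated phenyl ring on a ring nitrogen.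

What does that cost? How high is the barrier, in which kind of energy, and from what starting point is it counted? One saddle point can carry several correct figures, and I want to know which one I am looking at. Energies are given in electronic energy at ωB97M-V/def2-TZVP//B3LYP-D3(BJ)/def2-SVP in the gas phase and a barrier is counted from the separated molecules, unless something else is named. On that footing the step has a barrier of 16.9 kcal/mol above the separated molecules, in electronic energy at ωB97M-V/def2-TZVP//B3LYP-D3(BJ)/def2-SVP in the gas phase.

The first correction is the zero-point term, and with it the step shows a barrier of 17.3 kcal/mol above the separated molecules, in electronic energy with zero-point energy at ωB97M-V/def2-TZVP//B3LYP-D3(BJ)/def2-SVP in the gas phase. Then comes enthalpy. The enthalpy of activation is the difference in enthalpy between the transition state and the chosen starting point. For this step the calculation gives a barrier of 16.9 kcal/mol above the separated molecules, in enthalpy at ωB97M-V/def2-TZVP//B3LYP-D3(BJ)/def2-SVP in the gas phase. Free energy is the next kind, and it comes in several versions. The plain treatment yields a barrier of 28.0 kcal/mol above the separated molecules, in free energy (harmonic, 1 atm) at ωB97M-V/def2-TZVP//B3LYP-D3(BJ)/def2-SVP in the gas phase. A different handling of the low vibrations brings a barrier of 29.0 kcal/mol above the separated molecules, in free energy (low modes after Grimme, 1 atm) at ωB97M-V/def2-TZVP//B3LYP-D3(BJ)/def2-SVP in the gas phase. Switching the standard state brings a barrier of 26.1 kcal/mol above the separated molecules, in free energy (harmonic, 1 M) at ωB97M-V/def2-TZVP//B3LYP-D3(BJ)/def2-SVP in the gas phase. With both changes in place the step shows a barrier of 27.1 kcal/mol above the separated molecules, in free energy (low modes after Grimme, 1 M) at ωB97M-V/def2-TZVP//B3LYP-D3(BJ)/def2-SVP in the gas phase.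

That covers the kind of energy, and the zero is still open. Everything so far started from the two separate molecules. They can also sit together as a complex, and the path begins at that minimum. Starting there, the step has a barrier of 20.3 kcal/mol above the complex of the two partners, in electronic energy at ωB97M-V/def2-TZVP//B3LYP-D3(BJ)/def2-SVP in the gas phase. The free-energy version is a barrier of 23.4 kcal/mol above the complex of the two partners, in free energy (harmonic, 1 atm) at ωB97M-V/def2-TZVP//B3LYP-D3(BJ)/def2-SVP in the gas phase. How far apart do the two zeros lie? Counted from the complex of the two partners the barrier in electronic energy at B3LYP-D3(BJ)/def2-SVP in the gas phase is 5.2 kcal/mol higher than counted from the separated molecules. One caution: in a basis of this size each partner borrows the other's basis functions once the two are close, which lowers the complex and the transition state by a few kcal/mol against the separated molecules (basis-set superposition).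

Last comes where the step leads. The path shows a reaction energy of -59.2 kcal/mol between the minima at the two ends of the path, in electronic energy at B3LYP-D3(BJ)/def2-SVP in the gas phase. The step has a reaction energy of -66.9 kcal/mol between the minima at the two ends of the path, in electronic energy at ωB97M-V/def2-TZVP//B3LYP-D3(BJ)/def2-SVP in the gas phase.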